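Start with what is attached where. In the azide `COC[N:2]=[N+:1]=[N-:4]` the nitrogen N2 carries a methoxymethyl group, N1 sits in the middle with the formal positive charge, and N4 is the free end with the formal negative charge. In the alkene `[CH2:7]=[CH:9]N(C)C` the carbon C9 bears a dimethylamino group, while C7 is a plain methylene end with nothing but hydrogens on it.

The product `COC[N:2]1[CH2:7][C@H:9](N(C)C)[N:4]=[N:1]1` tells which end meets which. N2-C7 forms, joining the substituted nitrogen to the methylene carbon. N4-C9 forms, joining the free azide nitrogen to the carbon that holds the amine. C7-C9 and N1-N2 each drop to a single bond. The reacting atoms N2, N1, N4, C9 and C7 form a ring of five atoms at the transition state, and C9 ends up as a stereocentre next to the nitrogen-nitrogen double bond of the product.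

A chemist who reads a computed result for this step wants one figure. How high is the climb from the two separate molecules to that saddle point? And does the figure stay put when the same geometries are handed to another method, or when a solvent model is switched on?

A convention comes before any number: the level is ωB97M-V/def2-TZVP//B3LYP-D3(BJ)/def2-SVP in the gas phase and the energies are given in electronic energy, unless something else is named; a barrier is counted from the separated molecules. On that footing the cycloaddition shows a barrier of 24.7 kcal/mol in electronic energy above the separated molecules at ωB97M-V/def2-TZVP//B3LYP-D3(BJ)/def2-SVP in the gas phase.

That is one way of quoting the same saddle point. Side by side, the barrier in electronic energy above the separated molecules in the gas phase, always with the saddle point and the minima on both sides as optimised at B3LYP-D3(BJ)/def2-SVP, comes to 17.3 kcal/mol at B3LYP-D3(BJ)/def2-SVP, 23.1 kcal/mol at B3LYP/6-31G(d), 27.1 kcal/mol at M06-2X/def2-TZVP, 21.1 kcal/mol at PBE0-D3(BJ)/def2-TZVP and 24.7 kcal/mol at ωB97M-V/def2-TZVP.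

The geometry's own method serves as the reference for the shifts. For the closest relative, set against B3LYP-D3(BJ)/def2-SVP, B3LYP/6-31G(d)//B3LYP-D3(BJ)/def2-SVP raises the barrier, counted from the separated molecules, by 5.8 kcal/mol, both in electronic energy in the gas phase. For the next functional, set against B3LYP-D3(BJ)/def2-SVP, PBE0-D3(BJ)/def2-TZVP//B3LYP-D3(BJ)/def2-SVP raises the barrier, counted from the separated molecules, by 3.8 kcal/mol, both in electronic energy in the gas phase. For the third, set against B3LYP-D3(BJ)/def2-SVP, M06-2X/def2-TZVP//B3LYP-D3(BJ)/def2-SVP raises the barrier, counted from the separated molecules, by 9.8 kcal/mol, both in electronic energy in the gas phase.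

What remains is the medium, with two solvents and two continuum models for each. For toluene, going from the gas phase to a conductor-like polarizable continuum model of toluene at B3LYP-D3(BJ)/def2-SVP, in electronic energy, moves the barrier, counted from the separated molecules, by 0.5 kcal/mol, which counts as about the same. With the other model of that solvent, going from the gas phase to the SMD (solvation model based on density) continuum model of toluene at B3LYP-D3(BJ)/def2-SVP, in electronic energy, moves the barrier, counted from the separated molecules, by 0.6 kcal/mol, which counts as about the same. Turning to acetonitrile, going from the gas phase to a conductor-like polarizable continuum model of acetonitrile at B3LYP-D3(BJ)/def2-SVP, in electronic energy, moves the barrier, counted from the separated molecules, by 0.7 kcal/mol, which counts as about the same. Finally, going from the gas phase to the SMD (solvation model based on density) continuum model of acetonitrile at B3LYP-D3(BJ)/def2-SVP, in electronic energy, moves the barrier, counted from the separated molecules, by 0.4 kcal/mol, which counts as about the same.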